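How far along its path does the saddle point lie when `Br[C:6](=[CH2:8])[CH:2]=[O:7].CCO[CH:1]=[CH2:3]>>CCO[C@@H:1]1[O:7][CH:2]=[C:6](Br)[CH2:8][CH2:3]1` runs from left to right, and does this step go with the others of its kind?

Let us begin with the bonds. Two bonds have to be made: C8-C3 and O7-C1. Alongside them, three double bonds have to give way: C8-C6 drops to a single bond, C2-O7 drops to a single bond, and C3-C1 drops to a single bond. One drawn single bond goes the other way: C6-C2 rises to a double bond. That makes six bonds to keep track of, and all six lie among the same six atoms.

The step drawn here, read from left to right, is a hetero-Diels-Alder reaction of a heterodiene with an alkene.

Now take the molecules one at a time. The heterodiene is `Br[C:6](=[CH2:8])[CH:2]=[O:7]`, a small unsaturated aldehyde. Its four-atom chain runs from O7 through C2 and C6 to C8. O7 is the aldehyde oxygen, and C2 is the aldehyde carbon, which carries one hydrogen. C6 carries the bromine atom, and C8 is a methylene end with two hydrogens.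

The alkene is ethyl vinyl ether, `CCO[CH:1]=[CH2:3]`. C3 is its methylene end, and C1 carries one hydrogen and the ethoxy group, bound through the ether oxygen. The ends of the two chains are what meet: C8 is joined to C3, and O7 is joined to C1.

The product is `CCO[C@@H:1]1[O:7][CH:2]=[C:6](Br)[CH2:8][CH2:3]1`, a ring of six atoms made up of one oxygen, O7, and five carbons. Walk round it from O7. C2 still carries its hydrogen and is doubly bound to C6, which still carries the bromine atom. C8 and C3 are now two neighbouring methylene groups in the ring. C1 closes the ring back to O7 and keeps its hydrogen and its ethoxy group, so this carbon now has two oxygens on it, and it is the stereocentre of the product as drawn.

Between these two ends stands the saddle point, where the reacting atoms O7, C2, C6, C8, C3 and C1 form a ring of six atoms in an endo shape.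

How far a bond has come means the share that it has made of its change in Wiberg bond order between the path's two ends; energies are electronic, at B3LYP-D3(BJ)/def2-SVP, in the gas phase, counted from the complex of the two partners. The step has a barrier of 12.2 kcal/mol and a reaction energy of -29.3 kcal/mol. At the saddle point C8-C3 measures 1.94 Å (bond order 0.53) and O7-C1 measures 2.62 Å (bond order 0.12). At the saddle point the two forming bonds have come 32% of their way on the mean; its class, 165 steps computed alike, has a median of 35%, with eight of ten from 28% to 42%: this step lies inside that span. Halved at the median of their reaction energies, -29.0 kcal/mol, these steps show a median of 30% at the saddle points of the more downhill half and of 39% in the other half: in this class the bonds have come less far at the saddle points of the more downhill steps; this step is of the more downhill half. Three classes computed alike, in the order of their median reaction energies, each with that median and with the median of how far the bonds have come at its saddle points: 57 steps of the kind a 1,3-dipolar cycloaddition of an azomethine imine to an alkyne: -58.7 kcal/mol, 24%; this step's own class, 165 steps: -29.0 kcal/mol, 35%; 210 steps of the kind a Diels-Alder reaction of an azine with an alkene: -7.0 kcal/mol, 42%. Over the steps of this step's class the bond in C8-C3's place is the further along at the saddle point in 63 of every 100, the one in O7-C1's place in 0; in 37 the two are level or no call can be made; in this step C8-C3 is the further along. On a next step of this step's class allow for 7 points to either side of the class's median: eight of ten or more of its steps lie within that; less far the more downhill that next step is. At the more reliable ωB97M-V/def2-TZVP the median reaction energy for the Diels-Alder reaction of an azine with an alkene would be about -13 kcal/mol in place of -7.0 kcal/mol.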